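`COC[C:7](=[O:4])[SiH2:1]C`

Read from the drawing, the carbonyl carbon C7 of `COC[C:7](=[O:4])[SiH2:1]C` carries three partners: the doubly bound O4, a methoxymethyl group and Si1. Si1 in turn bears a methyl group and two hydrogens. Neither the methyl group nor the methoxymethyl group takes part in the bonds drawn as changing. The step under discussion is `COC[C:7](=[O:4])[SiH2:1]C>>COC[C:7][O:4][SiH2:1]C`. The step drawn here, read from left to right, is a 1,2-shift of silicon from carbon to oxygen in an acylsilane. On the right of the arrow, Si1 sits on O4, and C7 keeps two neighbours: O4 and the methylene carbon of the methoxymethyl group. Si1-O4 forms, Si1-C7 breaks, and C7-O4 drops to a single bond.

From these structures the forecaster reasoned that the affinity of silicon for oxygen would favour the new bond. It judged that the cost of turning a carbonyl into a carbene centre would weigh heavier, and that the step should therefore run uphill. The transition state was expected to lie late, close to the carbene. Silicon was expected to accept an extra partner before letting one go. The forecaster reasoned that the lone pairs of O4 would lean toward Si1 while Si1-C7 was still largely intact. Only then should Si1-C7 lengthen decisively and release C7. That sequence would make the path run in two stages, with Si1-O4 as the bond that changes first. The forecaster inferred its barrier from an uphill rearrangement with partial lone-pair support at the carbene end.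

For what follows, energies are given in electronic energy at B3LYP-D3(BJ)/def2-SVP in the gas phase and a barrier is counted from the minimum at the reactant end of the path, unless something else is named. Throughout, the bond orders are of Wiberg's kind, in the IAO basis.

Where does the transition state lie? 36% of the stretch of the path in which the bonds change lies before the transition state. Si1 is the atom to look at, with its contacts to O4 and C7: once 36% of the stretch of the path in which the bonds change lies behind, the electronic energy at B3LYP-D3(BJ)/def2-SVP in the gas phase has come to 37.9 kcal/mol above the minimum at the reactant end of the path; Si1-O4 measures 1.86 Å (bond order 0.42), Si1-C7 measures 2.04 Å (0.49). On the position of the saddle point in terms of bond change, the blind forecast that the transition state would be late does not hold: early or late is judged here by the bond orders: on average the two forming and breaking bonds have come 52% of their way at the transition state (early under 40%, late over 60%), which makes it central; the place on the way, in per cent of the stretch, is a second measure.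

How high is the barrier? The calculation gives a 30.4 kcal/mol barrier in electronic energy above the minimum at the reactant end of the path at ωB97M-V/def2-TZVP//B3LYP-D3(BJ)/def2-SVP in the gas phase. The path's own figure is a 37.9 kcal/mol barrier in electronic energy above the minimum at the reactant end of the path at B3LYP-D3(BJ)/def2-SVP in the gas phase. The blind forecast of 30.0 kcal/mol for the barrier in electronic energy above the minimum at the reactant end of the path at B3LYP-D3(BJ)/def2-SVP in the gas phase proved 7.9 kcal/mol too low.

Do Si1-O4 and Si1-C7 change together or one after the other? The blind forecast that Si1-O4 would change before Si1-C7 along the path stays open: the calculation does not settle it. The forecast that the path would run in two stages does not hold: the path runs in one stage.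

Si1 and its two contacts remain in view: once 97% of the stretch of the path in which the bonds change lies behind, the electronic energy at B3LYP-D3(BJ)/def2-SVP in the gas phase has come to 34.0 kcal/mol above the minimum at the reactant end of the path; Si1-O4 measures 1.75 Å (bond order 0.63), Si1-C7 measures 2.43 Å (0.11). For the whole step, the calculation finds a reaction energy of 32.8 kcal/mol in electronic energy between the minima at the two ends of the path at B3LYP-D3(BJ)/def2-SVP in the gas phase. B3LYP-D3(BJ)/def2-SVP puts this step's reaction energy too high: on the same geometries ωB97M-V/def2-TZVP gives +25.8 kcal/mol.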